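`C[B:5](C)[CH2:7][C:3](c1ccc(Br)cc1)=[O:1]`

Let us start with what stands on the board. B5 carries two methyl groups and is bonded to C7, a methylene carbon. C7 is bonded to C3, and C3 carries a bromophenyl ring and the carbonyl oxygen O1. Boron therefore sits on the carbon next to the carbonyl group. The whole step, as we draw it, is `C[B:5](C)[CH2:7][C:3](c1ccc(Br)cc1)=[O:1]>>C[B:5](C)[O:1][C:3](c1ccc(Br)cc1)=[CH2:7]`. The step drawn here, read from left to right, is a 1,3-shift of boron from carbon to oxygen in an alpha-boryl ketone. Reading across the two sides, we see B5-O1 form and B5-C7 break. On the same drawing C3-O1 drops to a single bond and C7-C3 rises to a double bond. The methyl groups on B5 and the ring on C3 stay in place in the drawing.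

What would one expect from these structures alone? The forecaster reasoned that the vacant orbital on boron would let the oxygen lone pair reach toward B5 at low cost. It judged the barrier from that vacant orbital. It pictured a Lewis acid-base contact between B5 and O1 that would strengthen before B5-C7 lengthened. The forecaster reasoned that the new boron-oxygen bond would be much stronger than the boron-carbon bond. It expected such a strongly favoured step to have an early transition state, with the new bond to O1 only partly formed. It expected all of this to happen in a single concerted stage.

Turning to the calculation, the level is B3LYP-D3(BJ)/def2-SVP in the gas phase and the energies are given in electronic energy, unless something else is named; a barrier is counted from the minimum at the reactant end of the path. By bond order is meant the Wiberg bond order in the IAO basis, by charge the IAO charge.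

On the climb we look at B5 and its two neighbours in the change, O1 and C7: at 25% of the stretch of the path in which the bonds change the electronic energy at B3LYP-D3(BJ)/def2-SVP in the gas phase is 4.6 kcal/mol above the minimum at the reactant end of the path, with B5-O1 at 1.93 Å (bond order 0.37), B5-C7 at 1.65 Å (0.87).

Where does the transition state lie? The transition state comes at 46% of the stretch of the path in which the bonds change. The blind forecast that the transition state would be early does not hold: the two forming and breaking bonds have made 52% of their change in bond order at the transition state, on average: by that measure (under 40% early, over 60% late) it is central; where it lies on the way, in per cent of the stretch, is another measure.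

Do the two bonds at B5 change together or one after the other? B5-O1 reaches half of its change at 40% of the stretch of the path in which the bonds change, and B5-C7 reaches half of its change at 48% of that stretch. The sequence: the blind forecast that B5-O1 would change before B5-C7 along the path has the numbers leaning in its favour: they put B5-O1 ahead, though not by enough on every measure for a firm call.

How high is that saddle point? The climb comes out as a barrier of 7.0 kcal/mol in electronic energy above the minimum at the reactant end of the path at ωB97M-V/def2-TZVP//B3LYP-D3(BJ)/def2-SVP in the gas phase. Beside it stands a barrier of 8.1 kcal/mol in electronic energy above the minimum at the reactant end of the path at B3LYP-D3(BJ)/def2-SVP in the gas phase. The blind forecast of 12.0 kcal/mol for the barrier in electronic energy above the minimum at the reactant end of the path at B3LYP-D3(BJ)/def2-SVP in the gas phase was 3.9 kcal/mol too high. As for the shape of the path, the blind forecast that the path would run in one stage holds: the path runs in one stage.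

We return to B5-O1 and B5-C7 once more: at 100% of the stretch of the path in which the bonds change the electronic energy at B3LYP-D3(BJ)/def2-SVP in the gas phase is 10.6 kcal/mol below the minimum at the reactant end of the path, with B5-O1 at 1.39 Å (bond order 1.08), B5-C7 at 2.84 Å (0.03). The point at 100% of that stretch is not the path's end: its energy stands 7.4 kcal/mol above the minimum at the product end of the path. The step as a whole comes with a -18.0 kcal/mol reaction energy in electronic energy between the minima at the two ends of the path at B3LYP-D3(BJ)/def2-SVP in the gas phase.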